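`C[C:7]#[N+:5][CH2-:6].C1CO[CH:1]=[CH:8]C1>>C[C:7]1=[N:5][CH2:6][C@@H:1]2OCCC[C@H:8]12`

`CC[C:7]#[N+:5][CH2-:6].C1CO[CH:1]=[CH:8]C1>>CC[C:7]1=[N:5][CH2:6][C@@H:1]2OCCC[C@H:8]12`

Read from left to right, both reactions drawn here are of one class: each is a 1,3-dipolar cycloaddition of a nitrile ylide to an alkene.

The methyl member and the ethyl member share one alkene partner: a six-membered ring of five carbons and one oxygen, with a double bond C8-C1 in which C1 carries the ring oxygen and C8 carries a ring methylene. They also share the three-atom core of the ylide: C7 is triply bonded to the positively charged N5, and N5 is singly bonded to C6, a methylene end with a formal negative charge. Two bonds form in each reaction, C7-C8 and C6-C1, and no bond breaks outright. C8-C1 drops to a single bond, and the carbon-nitrogen triple bond between C7 and N5 is drawn as a double bond in the product. The one changed group stands on C7: a methyl group in the methyl member, an ethyl group in the ethyl member. It is attached directly to an atom that forms one of the new bonds. Each product is a fused bicycle: a new five-membered ring of C7, N5, C6, C1 and C8 shares the C8-C1 bond with the six-membered ring, in which the oxygen remains bonded to C1.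

Either member's barrier starts from the separated molecules; at 1.0 kcal/mol or less a gap counts as too close to call; the level and the medium stay the same throughout: B3LYP-D3(BJ)/def2-SVP, in the gas phase; both kinds of energy are computed on one set of geometries, optimised at B3LYP-D3(BJ)/def2-SVP, with the harmonic frequencies from there; to get the zero-point-corrected energy, the harmonic vibrations' zero-point energy is added to the electronic energy.

The barriers in electronic energy are 9.8 kcal/mol for the methyl member and 8.7 kcal/mol for the ethyl member, a gap of 1.1 kcal/mol with the ethyl member as the lower.

The methyl member's barrier stands at 10.6 kcal/mol and the ethyl member's at 9.5 kcal/mol in the zero-point-corrected energy: the ethyl member has the lower barrier, by 1.1 kcal/mol.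

Going from electronic energy to the zero-point-corrected energy, the barrier of the methyl member moves by +0.8 kcal/mol, that of the ethyl member by +0.8 kcal/mol; the gap, the ethyl member's barrier less the methyl member's, stays at -1.1 kcal/mol: unchanged to the tenth.

For the 84 pairs counted in this class, which 96 reactions make up, a gap moves by 0.1 kcal/mol in the median where a barrier moves by 1.3 kcal/mol (sizes alone), and by 0.3 kcal/mol or less in eight pairs of ten; where the gap is called in electronic energy, in 57 pairs, the order holds in the zero-point-corrected energy in 56, turns in none and is too close to call in 1; this pair is one of those counted.

When a further pair of the class is taken up, carry the gap over from electronic energy to the zero-point-corrected energy unchanged and allow 0.3 kcal/mol, which covers eight cases of ten; a barrier by itself moves by 1.3 kcal/mol in the median, at least twice as far as a gap (0.1 kcal/mol); none of these numbers says how accurate the harmonic treatment is.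

Worked on this pair: a move of 0.0 kcal/mol, within the allowance of 0.3 kcal/mol; the ethyl member has the lower barrier in electronic energy and in the zero-point-corrected energy alike: the order holds.

How often such an estimate holds was counted on some computed cases of the class; for further cases it may hold less often.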